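Looking at `C=[C:8]([O:2]O)[O:3][C:1](C)=O`, the forecaster thought first of an acetyl group hopping from one oxygen to another. Reading the drawing for myself before going on: C8 carries a methylene end, the hydroperoxy oxygen O2 and the ester oxygen O3. O3 is joined to the acetyl carbon C1. The products are `C[C:1](=O)[O:2]O` and `C=[C:8]=[O:3]`. To get there, C1-O2 forms, C1-O3 breaks and C8-O2 breaks, while O3 stays on C8. The atoms C1, O3, C8 and O2 make up the ring of four atoms at the transition state.

How the forecaster went from there. It reasoned that a ring of four reacting atoms is a costly arrangement. It expected poor overlap between the incoming oxygen, the acetyl carbon and the departing oxygen, so the barrier should be pushed upward on that count. On the other side, the forecaster judged the acetyl carbon to be an electrophilic centre and the hydroperoxy oxygen to be a reasonable nucleophile. The forecaster argued that C8 with its methylene end is already set up to leave as the cumulated fragment, which should bring the cost below that of a plain alkyl shift. Its figure for the barrier was expected to be the balance of these two pulls.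

On the look of the saddle point, the forecaster assumed that the products would lie close in electronic energy to the reactant or slightly above it. From that the forecaster inferred a central transition state with the bond changes running roughly in parallel. For the geometry it pictured the new contact from C1 to O2 as still long. The forecaster thought that C1-O3 would be stretched beyond its ester value but would stay the tighter of the two contacts at C1.

Now the calculation, starting with the geometry. Before anything moves, the optimised reactant has C1-O3 at 1.39 Å at the reactant end of the path and C8-O2 at 1.37 Å. For the new bond, the saddle point has C1-O2 at 1.75 Å at the transition state, on its way to C1-O2 at 1.38 Å at the product end of the path. On that distance: the blind forecast of 1.85 Å for C1-O2 at the transition state was 0.10 Å too long, which counts as a hit. The ester bond comes next, and the optimised saddle point shows C1-O3 at 2.09 Å. The forecast of 1.75 Å for C1-O3 was 0.34 Å too short. Setting the two contacts at C1 side by side, C1-O2 at the transition state, 1.75 Å, is shorter than C1-O3, 2.09 Å. The third bond of the ring stands with C8-O2 at 1.61 Å at the transition state. The structure has a single imaginary frequency of 370i cm-1, and of the stretching of the three forming and breaking bonds in the imaginary mode, C1-O3 makes up 40%.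

How far has each bond come? A note on definitions for later: charges are IAO charges and bond orders are Wiberg bond orders in the IAO basis, at B3LYP-D3(BJ)/def2-SVP. In these terms C1-O3 has covered 79% of the way to its product bond order at the transition state, whereas C1-O2 has covered 47% of the way to its product bond order. For the bond from C8 to the hydroperoxy oxygen, C8-O2 has covered 39% of the way to its product bond order. Meanwhile the bond that stays is found with a bond order of 1.48 for C8-O3. As for sequence, along the path C1-O3 changes before C1-O2, and along the path C1-O3 changes before C8-O2. The bond changes thus run less in parallel than the forecaster had guessed. The departing oxygen carries a charge of -0.31 e on O3 at the reactant end of the path and a charge of -0.47 e on O3 at the transition state. The acetyl carbon has a charge of 0.53 e on C1 at the reactant end of the path and a charge of 0.55 e on C1 at the transition state. Overall, on average the three forming and breaking bonds stand at 55% of their change in bond order. Where the saddle point sits on the path: the blind forecast that the transition state would be central holds: this is a central transition state.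

Last, the energies. Convention to remember: the level is ωB97M-V/def2-TZVP//B3LYP-D3(BJ)/def2-SVP in the gas phase and the energies are given in electronic energy, unless something else is named; a barrier is counted from the minimum at the reactant end of the path. From end to end, the step has a reaction energy in electronic energy between the minima at the two ends of the path at ωB97M-V/def2-TZVP//B3LYP-D3(BJ)/def2-SVP in the gas phase that comes to 4.0 kcal/mol. For the height of the saddle point, the geometry level itself yields a barrier in electronic energy above the minimum at the reactant end of the path at B3LYP-D3(BJ)/def2-SVP in the gas phase that comes to 40.0 kcal/mol. A second functional on the same structures yields a barrier in electronic energy above the minimum at the reactant end of the path at M06-2X/def2-TZVP//B3LYP-D3(BJ)/def2-SVP in the gas phase that comes to 44.6 kcal/mol. The value I will quote is a barrier in electronic energy above the minimum at the reactant end of the path at ωB97M-V/def2-TZVP//B3LYP-D3(BJ)/def2-SVP in the gas phase that comes to 41.3 kcal/mol. Against that number, the blind forecast of 38.0 kcal/mol for the barrier in electronic energy above the minimum at the reactant end of the path at ωB97M-V/def2-TZVP//B3LYP-D3(BJ)/def2-SVP in the gas phase was 3.3 kcal/mol too low.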